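`O=[C:1]1[CH2:4][CH:3]=[C:8](c2cccc(Cl)c2)[CH2:6][O:9]1`

C4-C1 breaks and C6-O9 breaks; those are the two bonds that go, and no new bond forms between atoms that start out apart. The rest is a change of order around the ring: C4-C3 rises to a double bond, C8-C6 rises to a double bond, O9-C1 rises to a double bond, and C3-C8 drops to a single bond.

Now the molecule that carries these labels. The reactant is `O=C1CC=C(c2cccc(Cl)c2)CO1`, a cyclic ester whose six-membered ring holds five carbons and one oxygen. With labels it is `O=[C:1]1[CH2:4][CH:3]=[C:8](c2cccc(Cl)c2)[CH2:6][O:9]1`.

Walking round the ring from the carbonyl carbon: C1 bears the exocyclic carbonyl oxygen and is bonded to C4, a methylene carbon. C4 is bonded to C3, which carries one hydrogen. C3 is joined by the ring's double bond to C8. C8 is bonded to C6, a second methylene carbon, and C6 is bonded to the ring oxygen O9, which closes back onto C1.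

The one substituent stands on C8: a chlorophenyl ring, with the chlorine meta to the carbon attached to C8. C8 carries no hydrogen.

Two molecules come out, `O=[C:1]1[CH2:4][CH:3]=[C:8](c2cccc(Cl)c2)[CH2:6][O:9]1>>O=[C:1]=[O:9].Clc1cccc([C:8]([CH:3]=[CH2:4])=[CH2:6])c1` being the whole change. C1 leaves with both of its oxygens, O9 and the carbonyl oxygen, as carbon dioxide, `O=C=O`. The four carbons C4, C3, C8 and C6 stay linked in that order as the chain of the diene `[CH2:4]=[CH:3][C:8](=[CH2:6])c1cccc(Cl)c1`. C4 and C6 are its two methylene ends, and C3 still carries its one hydrogen. C8 is an inner carbon of the diene and still bears the chlorophenyl ring, with the chlorine in the same meta position. None of the bonds of that aromatic ring is on the list of changes.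

This reaction's class has a card, which rests on 34 reactions of our own computing; each is, as drawn, a retro-hetero-Diels-Alder loss of carbon dioxide from a 3,6-dihydro-2-pyranone to a diene, and has a path that joins its two ends; all of them start from a 3,6-dihydro-2-pyranone with a group at position 5. Energies are electronic energies at ωB97M-V/def2-TZVP//B3LYP-D3(BJ)/def2-SVP in the gas phase; a barrier counts from the minimum at the reactant end of the path. From 44.6 kcal/mol to 47.2 kcal/mol run the middle eight tenths of the card's barriers; the median of all is 46.3 kcal/mol. As an estimate for a member left out, the median of the others has a mean absolute error of 0.8 kcal/mol; for 85% of the members it lies within two kcal/mol. The card's estimate for this reaction, made without it, comes to 46.3 kcal/mol. Its calculated barrier is 46.3 kcal/mol. This barrier lies inside the span in which eight of ten of the card's barriers lie. The estimate came out exactly right, to the tenth; the card's mean error is 0.8 kcal/mol. At the saddle point, C4-C1: between 1.77 Å and 1.82 Å in eight of ten of the card's reactions, 1.79 Å by the card's estimate, 1.81 Å in the calculation; C6-O9: between 2.13 Å and 2.18 Å in eight of ten of the card's reactions, 2.16 Å by the card's estimate, 2.15 Å in the calculation. Judged by how far the bond changes have come, the transition state is central.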